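I look at the structures as drawn: `C=C/[CH:7]=[N+:5](/C)[O-:9].C[C:6](C1CC1)=[CH2:4]>>C=C[C@@H:7]1[N:5](C)[O:9][CH2:4][C@@:6]1(C)C1CC1`. C7 carries a vinyl group and one hydrogen, and it is double-bonded to N5. N5 carries a methyl group and O9. On the other molecule, C4 is a methylene end with two hydrogens. C6 carries a methyl group and a cyclopropyl ring.

The step drawn here, read from left to right, is a 1,3-dipolar cycloaddition of a nitrone to an alkene.

What must change? Two bonds form: C7-C6 and O9-C4. C7-N5 drops to a single bond. C6-C4 drops to a single bond as well. In the product, C7, N5, O9, C4 and C6 make up a five-membered ring. The vinyl group stays on C7. C6 keeps its methyl group and its cyclopropyl ring. The formal charges on N5 and O9 are gone.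

Now I turn to the path itself. The saddle point and the minima on both sides were optimised at B3LYP-D3(BJ)/def2-SVP. At the saddle point the reacting atoms form a ring of five atoms. Its shape is exo, with the methyl group on C6 as the reference group. Every other level I take up is a single point on those optimised structures.

Three questions are open. How high is the barrier at the level of the optimisation? What reaction energy goes with it? How far do both numbers differ at the other levels? I take them in that order.

What follows is electronic energy at B3LYP-D3(BJ)/def2-SVP in the gas phase, with each barrier counted from the separated molecules, wherever nothing else is named. For the climb to the saddle point, the calculation gives a barrier of 16.3 kcal/mol above the separated molecules, in electronic energy at B3LYP-D3(BJ)/def2-SVP in the gas phase. Across the whole step it gives a reaction energy that comes to -19.5 kcal/mol between the separate, relaxed molecules of the two sides, in electronic energy at B3LYP-D3(BJ)/def2-SVP in the gas phase.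

Next I keep the basis set and change the functional. That brings me to PBE0-D3(BJ)/def2-SVP. Its single point yields a barrier of 15.1 kcal/mol above the separated molecules, in electronic energy at PBE0-D3(BJ)/def2-SVP//B3LYP-D3(BJ)/def2-SVP in the gas phase. For the two ends of the step it yields a reaction energy that comes to -26.6 kcal/mol between the separate, relaxed molecules of the two sides, in electronic energy at PBE0-D3(BJ)/def2-SVP//B3LYP-D3(BJ)/def2-SVP in the gas phase. From B3LYP-D3(BJ)/def2-SVP to PBE0-D3(BJ)/def2-SVP//B3LYP-D3(BJ)/def2-SVP the barrier, counted from the separated molecules, falls by 1.2 kcal/mol; both barriers are in electronic energy in the gas phase.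

Now I change functional and basis set at once. I go to M06-2X/def2-TZVP. The saddle point here carries a barrier of 22.0 kcal/mol above the separated molecules, in electronic energy at M06-2X/def2-TZVP//B3LYP-D3(BJ)/def2-SVP in the gas phase. The two ends are separated by a reaction energy that comes to -23.7 kcal/mol between the separate, relaxed molecules of the two sides, in electronic energy at M06-2X/def2-TZVP//B3LYP-D3(BJ)/def2-SVP in the gas phase. From B3LYP-D3(BJ)/def2-SVP to M06-2X/def2-TZVP//B3LYP-D3(BJ)/def2-SVP the barrier, counted from the separated molecules, rises by 5.7 kcal/mol; both barriers are in electronic energy in the gas phase.

One level remains. I keep that basis set and take another functional, ωB97M-V/def2-TZVP. This single point returns a barrier of 20.8 kcal/mol above the separated molecules, in electronic energy at ωB97M-V/def2-TZVP//B3LYP-D3(BJ)/def2-SVP in the gas phase. For the whole step it returns a reaction energy that comes to -26.3 kcal/mol between the separate, relaxed molecules of the two sides, in electronic energy at ωB97M-V/def2-TZVP//B3LYP-D3(BJ)/def2-SVP in the gas phase. From B3LYP-D3(BJ)/def2-SVP to ωB97M-V/def2-TZVP//B3LYP-D3(BJ)/def2-SVP the barrier, counted from the separated molecules, rises by 4.5 kcal/mol; both barriers are in electronic energy in the gas phase.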